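In the diene `Cl[C:6]1=[CH:3]CC[CH:5]=[CH:9]1` a chlorine atom sits on C6, one of the two inner carbons of the conjugated unit, while the outer carbons C3 and C5 are each joined to a methylene group of the six-membered ring. In the partner `[CH2:2]=[CH:4]C=O` the aldehyde group stands on C4, and C2 is an unsubstituted methylene end. The product `O=C[C@H:4]1[CH2:2][C@H:3]2CC[C@@H:5]1[CH:9]=[C:6]2Cl` shows what has to happen: C3-C2 forms and C5-C4 forms, so the aldehyde-bearing carbon ends up beside C5, on the side of the diene away from the chlorine-bearing carbon. C3-C6 drops to a single bond, C9-C5 drops to a single bond, C2-C4 drops to a single bond, and C6-C9 rises to a double bond. At the saddle point the reacting atoms form a ring of six atoms, with the exo arrangement and the diene s-cis. How high is the barrier of this step, and how does the answer depend on what is meant by the word?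

A convention has to be fixed at this point: barriers are counted from the separated molecules; unless something else is named they are given in electronic energy, in the gas phase, at ωB97M-V/def2-TZVP//B3LYP-D3(BJ)/def2-SVP. Under it the calculation gives a barrier in electronic energy above the separated molecules at ωB97M-V/def2-TZVP//B3LYP-D3(BJ)/def2-SVP in the gas phase that comes to 17.2 kcal/mol. The kind of energy can then be varied while the saddle point stays as it is. With vibrations included at their zero point, going from electronic energy to electronic energy with zero-point energy at B3LYP-D3(BJ)/def2-SVP in the gas phase raises the barrier, counted from the separated molecules, by 2.0 kcal/mol. For the thermal step, going from electronic energy to enthalpy at B3LYP-D3(BJ)/def2-SVP in the gas phase raises the barrier, counted from the separated molecules, by 1.3 kcal/mol. The free energy comes next, and going from electronic energy to free energy (harmonic, 1 atm) at B3LYP-D3(BJ)/def2-SVP in the gas phase raises the barrier, counted from the separated molecules, by 14.8 kcal/mol. With the low modes treated differently, the computed value is a barrier in free energy (low modes after Grimme, 1 atm) above the separated molecules at ωB97M-V/def2-TZVP//B3LYP-D3(BJ)/def2-SVP in the gas phase that comes to 32.5 kcal/mol. The standard state of a free energy for dissolved species is a fixed reference concentration of each species, in place of the fixed reference pressure used for a gas. Referred to that state, the step has a barrier in free energy (harmonic, 1 M) above the separated molecules at ωB97M-V/def2-TZVP//B3LYP-D3(BJ)/def2-SVP in the gas phase that comes to 30.2 kcal/mol.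

What do other levels give for the same structures? Side by side, on the geometries optimised at B3LYP-D3(BJ)/def2-SVP, the saddle point's and those of the minima on both sides, the barrier in electronic energy above the separated molecules in the gas phase comes to 8.6 kcal/mol at B3LYP-D3(BJ)/def2-SVP, 13.1 kcal/mol at B3LYP-D3(BJ)/def2-TZVP, 16.0 kcal/mol at M06-2X/def2-TZVP, 10.5 kcal/mol at PBE0-D3(BJ)/def2-TZVP and 17.2 kcal/mol at ωB97M-V/def2-TZVP. Taken singly against the level of the geometry, set against B3LYP-D3(BJ)/def2-SVP, PBE0-D3(BJ)/def2-TZVP//B3LYP-D3(BJ)/def2-SVP raises the barrier, counted from the separated molecules, by 1.9 kcal/mol, both in electronic energy in the gas phase. For the basis set alone, set against B3LYP-D3(BJ)/def2-SVP, B3LYP-D3(BJ)/def2-TZVP//B3LYP-D3(BJ)/def2-SVP raises the barrier, counted from the separated molecules, by 4.5 kcal/mol, both in electronic energy in the gas phase. Finally, set against B3LYP-D3(BJ)/def2-SVP, M06-2X/def2-TZVP//B3LYP-D3(BJ)/def2-SVP raises the barrier, counted from the separated molecules, by 7.4 kcal/mol, both in electronic energy in the gas phase.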